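In `N#C[C:8]([CH:4]=[CH2:9])=[CH2:3].C[C:6](c1ccccc1)=[S:7]>>C[C@@:6]1(c2ccccc2)[CH2:9][CH:4]=[C:8](C#N)[CH2:3][S:7]1` two bonds have to form, C9-C6 and C3-S7. C6-S7, C9-C4 and C8-C3 each drop to a single bond, and C4-C8 rises to a double bond.

As drawn, from left to right, this step is a hetero-Diels-Alder reaction of a diene with a thiocarbonyl compound.

The product ring holds six atoms: S7, C3, C8, C4, C9 and C6. The methyl and phenyl groups stand on C6, and the cyano group stands on C8. At the transition state the reacting atoms form a ring of six atoms, and the shape is endo, with phenyl as the reference group.

How high is this saddle point, and what does the word barrier stand for here? One saddle point carries several numbers, each with its own kind of energy and its own zero. What follows is electronic energy at ωB97M-V/def2-TZVP on geometries from B3LYP-D3(BJ)/def2-SVP in the gas phase, with each barrier counted from the separated molecules, wherever nothing else is named. The step has a barrier of 12.4 kcal/mol above the separated molecules, in electronic energy at ωB97M-V/def2-TZVP//B3LYP-D3(BJ)/def2-SVP in the gas phase.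

What does each further energy term do to that number? Zero-point energy is the energy of vibration that a molecule retains even in its lowest vibrational state. Including it, the step has a barrier of 13.6 kcal/mol above the separated molecules, in electronic energy with zero-point energy at ωB97M-V/def2-TZVP//B3LYP-D3(BJ)/def2-SVP in the gas phase. Enthalpy comes next, with a barrier of 13.1 kcal/mol above the separated molecules, in enthalpy at ωB97M-V/def2-TZVP//B3LYP-D3(BJ)/def2-SVP in the gas phase. The step then has a barrier of 27.5 kcal/mol above the separated molecules, in free energy (harmonic, 1 atm) at ωB97M-V/def2-TZVP//B3LYP-D3(BJ)/def2-SVP in the gas phase. The separate treatment of the low modes brings a barrier of 28.0 kcal/mol above the separated molecules, in free energy (low modes after Grimme, 1 atm) at ωB97M-V/def2-TZVP//B3LYP-D3(BJ)/def2-SVP in the gas phase.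

What of the standard state? Moving it gives a barrier of 25.7 kcal/mol above the separated molecules, in free energy (harmonic, 1 M) at ωB97M-V/def2-TZVP//B3LYP-D3(BJ)/def2-SVP in the gas phase. With the low modes treated as before, the calculation arrives at a barrier of 26.1 kcal/mol above the separated molecules, in free energy (low modes after Grimme, 1 M) at ωB97M-V/def2-TZVP//B3LYP-D3(BJ)/def2-SVP in the gas phase.

From where is all this counted? So far the zero has been the separated molecules. The two partners also form a complex, the minimum at the reactant end of the path, and that minimum is a starting point of its own. From this complex the step has a barrier of 15.8 kcal/mol above the complex of the two partners, in electronic energy at ωB97M-V/def2-TZVP//B3LYP-D3(BJ)/def2-SVP in the gas phase. The same start yields a barrier of 20.6 kcal/mol above the complex of the two partners, in free energy (harmonic, 1 atm) at ωB97M-V/def2-TZVP//B3LYP-D3(BJ)/def2-SVP in the gas phase. The treatment of the low modes brings a barrier of 18.7 kcal/mol above the complex of the two partners, in free energy (low modes after Grimme, 1 atm) at ωB97M-V/def2-TZVP//B3LYP-D3(BJ)/def2-SVP in the gas phase.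

How far apart do the two zeros lie? Counted from the complex of the two partners the barrier in electronic energy at B3LYP-D3(BJ)/def2-SVP in the gas phase is 5.7 kcal/mol higher than counted from the separated molecules. Keep basis-set superposition in mind: with a double-zeta basis, partners that sit close use each other's basis functions, so the complex and the saddle point both come out a few kcal/mol too low relative to the separated molecules.

Where does the step lead? The step has a reaction energy that comes to -25.7 kcal/mol between the minima at the two ends of the path, in electronic energy at B3LYP-D3(BJ)/def2-SVP in the gas phase. The path shows a reaction energy that comes to -31.1 kcal/mol between the minima at the two ends of the path, in electronic energy at ωB97M-V/def2-TZVP//B3LYP-D3(BJ)/def2-SVP in the gas phase.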